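In `C[B:2](C)[O:5][C:9](c1cccc(C#N)c1)=[CH2:3].[CH2:8]=[O:1]>>C[B:2](C)[O:1][CH2:8][CH2:3][C:9](c1cccc(C#N)c1)=[O:5]`, two bonds have to form, C3-C8 and B2-O1, and one has to break, O5-B2. The step drawn here, read from left to right, is an aldol addition of a boron enolate to an aldehyde over a ring of six in which boron passes from the enolate's oxygen to the aldehyde's. Partner A is `[CH2:3]=[C:9]([O:5][B:2](C)C)c1cccc(C#N)c1`, which bears B2, C3, O5 and C9, and partner B is `[CH2:8]=[O:1]`, which bears O1 and C8.

What sits on the reacting atoms? C3 is a methylene end, double-bonded to C9. C9 also bears O5 and a benzene ring with a cyano group. B2 bears two methyl groups besides O5. C8 carries two hydrogens and is double-bonded to O1. On the product side, O1 is bonded to both B2 and C8, and C8 is bonded to C3. There C9-O5 rises to a double bond, while C3-C9 and O1-C8 each drop to a single bond.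

How long are the three forming and breaking bonds at the transition state? The reacting atoms make a ring of six there, in a chair, with lengths of 2.65 Å for C3-C8 and 1.67 Å for B2-O1 and 1.48 Å for O5-B2 at the transition state. For comparison, O5-B2 starts from O5-B2 at 1.38 Å at the reactant end of the path. The two new bonds arrive at B2-O1 at 1.37 Å at the product end of the path and C3-C8 at 1.52 Å.

How far has each bond come, and where on the path does this point lie? By bond order is meant the Wiberg bond order in the IAO basis, by charge the IAO charge, at B3LYP-D3(BJ)/def2-SVP. C3-C8 has made 14% of its change in bond order at the transition state, and B2-O1 has made 44% of its change in bond order. O5-B2 has made 25% of its change in bond order. At the transition state, C3-C8 is less advanced than B2-O1. The three forming and breaking bonds have made 28% of their change in bond order on average at the transition state, and the saddle point is early.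

Which pairing of filled and empty orbitals has the narrower gap? The gap from the HOMO of partner A to the LUMO of partner B at B3LYP-D3(BJ)/def2-SVP, 5.5 eV, and the gap from the HOMO of partner B to the LUMO of partner A at B3LYP-D3(BJ)/def2-SVP, 5.5 eV, are about the same.

What happens to the charges on the atoms of the new boron-oxygen bond? The calculation places -0.34 e on O1 at the reactant end of the path and -0.24 e on O1 at the transition state. Beside them stand 0.42 e on B2 at the reactant end of the path and 0.35 e on B2 at the transition state.

And on the carbon atom of partner A that meets C8? That atom has -0.35 e on C3 at the reactant end of the path and -0.41 e on C3 at the transition state.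

How high is the climb to this saddle point? The level is ωB97M-V/def2-TZVP//B3LYP-D3(BJ)/def2-SVP in the gas phase, the energies are given in electronic energy and a barrier is counted from the complex of the two partners, unless something else is named. The calculation gives a barrier of 5.6 kcal/mol at ωB97M-V/def2-TZVP//B3LYP-D3(BJ)/def2-SVP in the gas phase, in electronic energy, above the complex of the two partners.

Where does the step end? The path closes with a reaction energy of -29.1 kcal/mol at ωB97M-V/def2-TZVP//B3LYP-D3(BJ)/def2-SVP in the gas phase, in electronic energy, between the minima at the two ends of the path.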